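`C/[CH:7]=[C:6](/O)[NH:1][C:2]#N`

Four atoms carry the whole change: N1, C2, C6 and C7, and at the saddle point these reacting atoms form a ring of four atoms. The reactant is `C/[CH:7]=[C:6](/O)[NH:1][C:2]#N`. In it N1 bears the cyano carbon C2 and is joined to C6, which holds the hydroxyl group and is doubly bonded to C7, the carbon with the methyl group.

What has to happen to reach `[H]/[N:1]=[C:6](\O)[C@H:7](C)[C:2]#N`? The cyano group moves from nitrogen to carbon. C7-C2 forms and N1-C2 breaks. C6-C7 drops to a single bond, and N1-C6 rises to a double bond. The hydrogen on N1 stays where it is, and so does the hydroxyl group on C6.

Where do the structures come from? The saddle point and the minima on both sides of it were optimised at B3LYP-D3(BJ)/def2-SVP; every other level named below is a single point on those structures. One convention comes ahead of the energies: unless something else is named, an energy here is an electronic energy at B3LYP-D3(BJ)/def2-SVP in the gas phase, and a barrier is counted from the minimum at the reactant end of the path.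

How high is the climb from the reactant minimum to the saddle point? The optimisation's own level yields a barrier in electronic energy above the minimum at the reactant end of the path at B3LYP-D3(BJ)/def2-SVP in the gas phase that comes to 55.2 kcal/mol. And what lies at the other end of the path? Between the two minima stands a reaction energy in electronic energy between the minima at the two ends of the path at B3LYP-D3(BJ)/def2-SVP in the gas phase that comes to -10.4 kcal/mol.

What does the same method print when its dispersion term is left off? The single points give a barrier in electronic energy above the minimum at the reactant end of the path at B3LYP/def2-SVP//B3LYP-D3(BJ)/def2-SVP in the gas phase that comes to 55.2 kcal/mol. Against the geometry's own level, going from B3LYP-D3(BJ)/def2-SVP to B3LYP/def2-SVP//B3LYP-D3(BJ)/def2-SVP, in electronic energy in the gas phase, moves the barrier, counted from the minimum at the reactant end of the path, by 0.0 kcal/mol, which counts as about the same. For the two ends of the path the result is a reaction energy in electronic energy between the minima at the two ends of the path at B3LYP/def2-SVP//B3LYP-D3(BJ)/def2-SVP in the gas phase that comes to -10.1 kcal/mol.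

What comes out of the remaining level, which differs in its name on both sides of the slash? Here the calculation finds a barrier in electronic energy above the minimum at the reactant end of the path at M06-2X/def2-TZVP//B3LYP-D3(BJ)/def2-SVP in the gas phase that comes to 58.3 kcal/mol. The product minimum is placed by a reaction energy in electronic energy between the minima at the two ends of the path at M06-2X/def2-TZVP//B3LYP-D3(BJ)/def2-SVP in the gas phase that comes to -11.9 kcal/mol. As for the barrier's distance from the starting value, going from B3LYP-D3(BJ)/def2-SVP to M06-2X/def2-TZVP//B3LYP-D3(BJ)/def2-SVP, in electronic energy in the gas phase, raises the barrier, counted from the minimum at the reactant end of the path, by 3.1 kcal/mol.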